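Let us put on the board what the forecaster could see, and what not. It had the two reactants, `C=C(C)[C:9](=O)[N:3](C)C` and `[OH:1][CH3:2]`, and the two products, `C=C(C)[C:9](=O)[OH:1]` and `C[N:3](C)[CH3:2]`. It was told which bonds change: C2-N3 forms, C9-O1 forms, C2-O1 breaks and N3-C9 breaks. It knew the method and the medium. It had no energy, no length and no bond order from the calculation.

We can read the drawing for ourselves. The methyl carbon C2 is bonded to O1 in the alcohol and to N3 in the amine product. The carbonyl carbon C9 is bonded to N3 in the amide and to O1 in the acid product. The hydrogen on O1 stands on O1 on both sides. The reacting atoms O1, C2, N3 and C9 form a ring of four atoms at the transition state.

Now the reasoning toward the barrier. The forecaster reasoned that the dimethylamino group should be a poor leaving group from an amide, because its lone pair was thought to be shared with the carbonyl. It reasoned that the methyl carbon would be a poor electrophile toward a weakly nucleophilic amide nitrogen. It thought that the hydroxyl oxygen would be a weak nucleophile toward such a carbonyl. The forecaster judged that the alkenyl substituent would do nothing to help either event. It argued that a four-centre exchange should be costly in itself, so it expected a very high barrier.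

On the position of the transition state, the forecaster reasoned that what is given up in the amide and the alcohol should be roughly paid back by the new acyl-oxygen and amine bonds. It concluded that the step would be close to thermoneutral, so it expected a central transition state. For the same reason it expected the two partial bonds at C9 to be comparably stretched, and it guessed one and the same length for both.

Bond orders (Wiberg, IAO basis) and IAO charges are ours, at B3LYP-D3(BJ)/def2-SVP on the geometries of the RGD1 data set. The saddle point and the energies are that set's own: electronic energies at B3LYP-D3/TZVP in the gas phase, each side as the set optimised it, each molecule on its own. The set assigned the saddle point to this reaction with a trained classifier, and it reports no path followed from it at a DFT level.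

We begin at C9, where both length questions sit. The optimised saddle point has C9-O1 at 1.66 Å at the transition state, and the forecast of 1.95 Å for C9-O1 is 0.29 Å longer than the calculated value. The other bond at that carbon comes out as N3-C9 at 1.53 Å. For this amide bond, the forecast of 1.95 Å for N3-C9 is 0.42 Å longer than the calculated value.

The bond orders at the same two bonds are worth writing next to the lengths: we find C9-O1 with a bond order of 0.58 and N3-C9 with a bond order of 0.82. At the methyl carbon the saddle point shows C2-N3 at 2.16 Å and C2-O1 at 2.03 Å. On the two bonds that break: C2-O1 is further along than N3-C9 at the transition state. On the two bonds at C2: C2-O1 is further along than C2-N3 at the transition state.

How far has each bond come? For the forming pair, C2-N3 has made 41% of its change in bond order at the transition state, and C9-O1 has made 53% of its change in bond order. For the breaking pair, C2-O1 has made 57% of its change in bond order, and N3-C9 has made 33% of its change in bond order. Over the whole ring, on average the four forming and breaking bonds stand at 46% of their change in bond order. Where that places the saddle point between the two sides: the blind forecast that the transition state would be central holds: this is a central transition state.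

Now the energies. The two sides differ by a reaction energy that comes to -6.5 kcal/mol. At this level, for the separate molecules, the step is more downhill than the near-thermoneutral one that the forecaster expected. For the back reaction the data set has a reverse barrier of 83.3 kcal/mol above the separate products. In the forward direction the calculation gives a barrier of 76.8 kcal/mol above the separate reactants. The blind forecast of 58.0 kcal/mol for the barrier lies 18.8 kcal/mol under the calculated value.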